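`[BH3-:5][NH3+:8].Fc1c(F)c(F)c([C:6](C2CC2)=[O:2])c(F)c1F>>[BH2:5][NH2:8].Fc1c(F)c(F)c([C@H:6](C2CC2)[OH:2])c(F)c1F`

`[BH3-:5][NH3+:8].Fc1ccc([C:6](C2CC2)=[O:2])cc1>>[BH2:5][NH2:8].Fc1ccc([C@H:6](C2CC2)[OH:2])cc1`

One class holds both reactions shown: taken from left to right as drawn, either one is a transfer of two hydrogens from an amine borane to a carbonyl group.

The pentafluorophenyl member and the 4-fluorophenyl member have the same amine borane on the left-hand side, with B5 bonded to N8, and each has a ketone beside it, in which C6 is double-bonded to O2 and carries a cyclopropyl ring. In the amine borane, H8 stands on N8 and H5 on B5; B5 is drawn with a formal negative charge and N8 with a formal positive charge. The right-hand side of each reaction holds two molecules: a neutral compound of B5 and N8, and an alcohol. The alcohol has the new bonds H8-O2 and H5-C6. The bonds H8-N8 and B5-H5 are gone, and C6-O2 drops to a single bond. On the right-hand side, C6 is bonded to O2, the former H5, the cyclopropyl ring and an aryl ring.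

The one group that is changed is this aryl ring. In the pentafluorophenyl member, fluorine stands on each of the five ring carbons that are not bonded to C6. In the 4-fluorophenyl member, one fluorine stands on the ring carbon opposite the point of attachment, and the other four of these carbons bear hydrogen. On both sides of each reaction the group is bonded directly to C6, an atom whose bonds change, and O2 stands two bonds from the ring. The fluorine atoms are further off, on the ring itself.

Reactants and products keep the structures optimised at B3LYP-D3(BJ)/def2-SVP, where their harmonic frequencies are computed as well; what is compared throughout is the reaction energy at B3LYP-D3(BJ)/def2-SVP in the gas phase; a difference of 1.0 kcal/mol or less is too close to call; above that, the lower reaction energy is the more negative or less positive one; a reaction energy is, for both members, the difference between the separate, relaxed molecules of the two sides, left-hand side subtracted from right-hand side; the conditions behind a free energy are an ideal gas at 1 atm for each molecule, and 298.15 K.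

The reaction energies in electronic energy are -18.5 kcal/mol (the pentafluorophenyl member) and -12.7 kcal/mol (the 4-fluorophenyl member); the two differ by 5.8 kcal/mol, with the pentafluorophenyl member the lower.

In free energy the pentafluorophenyl member shows a reaction energy of -16.9 kcal/mol, the 4-fluorophenyl member one of -11.4 kcal/mol, so that the pentafluorophenyl member lies 5.5 kcal/mol lower.

Subtracting the pentafluorophenyl member's reaction energy from the 4-fluorophenyl member's gives the energy of a formal exchange: the 4-fluorophenyl member's reaction forwards, the pentafluorophenyl member's backwards.

Between electronic energy and free energy the shifts in reaction energy are +1.6 kcal/mol for the pentafluorophenyl member, +1.3 kcal/mol for the 4-fluorophenyl member: the difference goes from +5.8 kcal/mol to +5.5 kcal/mol, a change of 0.3 kcal/mol.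

For this class the count runs over 275 pairs, which draw on 255 reactions: a reaction energy shifts by 2.0 kcal/mol in the median, a difference by 0.4 kcal/mol (sizes only); eight in ten differences change by 0.8 kcal/mol at most; ranking is possible in electronic energy for 200 pairs: in free energy the ranking comes out the same in 186, opposite in none, too close to call in 14; this pair was itself counted for the class.

In the case of one more pair from this class, take the difference as it stands in electronic energy and use that value in free energy: eight pairs out of ten stay within 0.8 kcal/mol; the lower member stays the lower in 186 of 200 pairs that can be ranked; for a single reaction energy the median shift is 2.0 kcal/mol: at least twice a difference's 0.4 kcal/mol; agreement between the two settings is counted; the accuracy of the harmonic treatment is a separate matter.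

Held against that rule, this pair's difference changes by 0.3 kcal/mol, within the rule's 0.8 kcal/mol; the ranking is the same both times: the pentafluorophenyl member lies lower in electronic energy and in free energy.

How often such an estimate holds was counted on some computed cases of the class; for further cases it may hold less often.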